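Of the bonds that have to be made and broken in `C[C:8]1(C)[CH:6]=[C:7](c2cccc(Cl)c2)[CH:2]=[CH:5][S:4]1>>C[C:8](C)=[CH:6]/[C:7](c1cccc(Cl)c1)=[CH:2]\[CH:5]=[S:4]`, the one that parts two atoms is S4-C8. As drawn, from left to right, this step is a six-electron ring opening of a 2H-thiopyran, in which the bond from sulfur to the saturated ring carbon breaks, to an open-chain thiocarbonyl compound with a cis middle double bond.

One molecule stands on each side, and neither carries a formal charge. The left-hand molecule is a six-membered ring of one sulfur atom and five carbon atoms, with its double bonds drawn at C6-C7 and C2-C5. C8 is the saturated ring carbon and carries two methyl groups, and C7 carries a meta-chlorophenyl group. The right-hand molecule is an isomer of it: an open chain that runs from C8 through C6, C7, C2 and C5 to S4, with double and single bonds alternating along its length. Sulfur is now a terminal atom, and C8 stands at the opposite end of the chain with its methyl groups.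

No pair of atoms is newly joined on the product side: each new double bond lies between atoms already bonded in the ring. S4-C5 rises to a double bond, and this is the thiocarbonyl group of the product. C8-C6 rises to a double bond, leaving C8 a doubly bonded carbon where the reactant has a saturated one. C7-C2 rises to a double bond; this is the cis middle double bond, with C6 and C5 on the same side of it. C6-C7 drops to a single bond, and C2-C5 drops to a single bond.

Everything here is at B3LYP-D3(BJ)/def2-SVP in the gas phase, the geometries and harmonic frequencies too; the class is one in which one molecule becomes another; each reaction energy is the difference between the reactant and the product, each at its lowest located minimum: what the product side has, less what the reactant side has. The correction of this step is -1.0 kcal/mol: its reaction energy is 14.5 kcal/mol in electronic energy and 13.5 kcal/mol with zero-point energy. With the count of molecules unchanged no vibration is won from free motion or lost to it; each vibration holds zero-point energy even at absolute zero, and the correction comes from how stiff the vibrations are on either side. Over all 14,077 computed steps in which one molecule becomes another, whatever their class, none larger than 26 non-hydrogen atoms, the corrections centre on a median of 0.0 kcal/mol, with four in five between -0.9 kcal/mol and +1.8 kcal/mol; for a step whose class is not counted, that gives: the electronic reaction energy as it stands, margin 1.8 kcal/mol. Among 290 counted steps of this class the median correction is -1.0 kcal/mol; -1.2 kcal/mol to -0.8 kcal/mol holds four in five; this step's own correction lies inside that range. For a further step of the class: take 1.0 kcal/mol off its electronic reaction energy to obtain the one with zero-point energy; margin 0.2 kcal/mol, that range's farthest reach from its median; the margins told here describe the correction's spread, not the reaction energy's accuracy. Worked on this step, the rule by the count of molecules keeps 14.5 kcal/mol; computed: 13.5 kcal/mol; 1.0 kcal/mol apart, inside the count's margin of 1.8 kcal/mol. The class's rule on this step: 14.5 kcal/mol less 1.0 kcal/mol gives 13.5 kcal/mol, which is the computed value to the tenth; here the class's rule comes nearer.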